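`CN/[CH:5]=[CH:7]/[CH2:9][CH2:4][NH2:6]`

A methylamino group sits on C5 and an amino group on C4 in the step `CN/[CH:5]=[CH:7]/[CH2:9][CH2:4][NH2:6]>>[NH:6]=[CH2:4].CN[CH2:5][CH:7]=[CH2:9]`. A class here gathers steps in which the same bonds change; in this step a carbon-hydrogen bond forms, a carbon-carbon bond breaks, a hydrogen-nitrogen bond breaks, a carbon-carbon single bond becomes a double bond, a carbon-nitrogen single bond becomes a double bond and a carbon-carbon double bond becomes a single bond; its fellow members are steps that start from one molecule, from two public data sets, recomputed here. The class takes in which changing bonds share an atom and leaves out all else in a structure; in size the members go up to 10 non-hydrogen atoms. The reactant `CN/[CH:5]=[CH:7]/[CH2:9][CH2:4][NH2:6]` is an open chain that is at once an enamine and a primary amine. C5 bears one hydrogen besides the methylamino nitrogen and is joined by a double bond to C7, with that nitrogen and C9 drawn trans across it. C7 bears one hydrogen, C9 and C4 are methylene groups joined by a single bond, and N6 on C4 carries two hydrogens, one of them H6. The bond N6-H6 breaks, C5-H6 forms and C4-C9 breaks, which divides the chain into two molecules. At the saddle point the reacting atoms form a ring of six atoms, with H6, N6, C4, C9, C7 and C5 as its members. C4-N6 rises to a double bond, leaving N6 with one hydrogen and C4 with two in methanimine `[CH2:4]=[NH:6]`. C9-C7 rises to a double bond and C5-C7 drops to a single bond: in the allylic amine `[CH2:9]=[CH:7][CH2:5]NC`, C5 is a methylene bearing the methylamino group and the former H6, C7 bears one hydrogen, and C9 is a terminal methylene. In this class one molecule passes through the saddle point; level, geometries and harmonic frequencies: B3LYP-D3(BJ)/def2-SVP; an ideal gas, 298.15 K, 1 atm; barriers count from the minimum at the reactant end of the path. A free energy of activation holds more than the electronic barrier: the changes in zero-point energy and thermal enthalpy, and the entropy change times minus the temperature. This step's barrier: 54.9 kcal/mol in electronic energy, 50.8 kcal/mol in free energy; the correction is -4.1 kcal/mol. In the 44 steps counted for this class the median correction is -4.2 kcal/mol, four in five from -5.0 kcal/mol to -2.7 kcal/mol; this step's correction lies inside that range. Taking 4.2 kcal/mol off the electronic barrier of each of these steps gave the one in free energy to within 1.5 kcal/mol in at least four cases in five: the margin to keep. On this step the rule predicts 50.7 kcal/mol, the calculation finds 50.8 kcal/mol, 0.1 kcal/mol away, inside the margin. B3LYP-D3(BJ)/def2-SVP puts this step's electronic barrier too low: on the same geometries ωB97M-V/def2-TZVP gives 62.0 kcal/mol.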